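In `COc1ccc([C:3]2=[CH:9][C@H:7]3O[C@@H:5]2[CH:8]=[CH:2]3)cc1>>COc1ccc([C:3]#[CH:9])cc1.o1[cH:7][cH:2][cH:8][cH:5]1`, the reactant carries one substituent beyond its hydrogens: a phenyl ring with a methoxy group para to the point of attachment, bonded through a ring carbon to C3. The other carbons that take part, C9, C5, C7, C2 and C8, each bear one hydrogen and no other group.

As drawn, from left to right, this step is a retro-Diels-Alder loss of an alkyne from a 7-oxanorbornadiene to a furan.

The reactant is a bicycle: a six-membered carbocycle spanned by one oxygen. C5 and C7 are the bridgeheads, each bonded to the bridging oxygen. One two-carbon bridge runs from C5 through C3 and C9 to C7 and holds the double bond C3-C9. The other runs from C5 through C8 and C2 to C7 and holds the double bond C2-C8. The oxygen closes a five-membered ring with each of these bridges. The aryl-bearing carbon C3 is bonded to bridgehead C5, and C9, which bears hydrogen, is bonded to bridgehead C7, so the two carbon-carbon bonds at the bridgeheads have different alkene ends.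

Two bonds break, C7-C9 and C5-C3, and no new link between atoms arises. The remaining changes are changes of bond order: C3-C9 rises to a triple bond, C2-C8 drops to a single bond, and C7-C2 and C8-C5 each rise to a double bond. The new molecules are an alkyne, in which C3 bears the aryl group and C9 its hydrogen, and a furan, whose ring oxygen is the former bridge.

The geometries come from B3LYP-D3(BJ)/def2-SVP; the barriers, electronic energies in the gas phase, count from the reactant at its lowest located minimum. -1.4 kcal/mol: by so much this step's barrier moves from B3LYP-D3(BJ)/def2-SVP, 35.9 kcal/mol, to B3LYP-D3(BJ)/def2-TZVP, 34.5 kcal/mol. The 153 steps of its class computed alike show -1.6 kcal/mol in the median for that change, eight of ten between -2.4 kcal/mol and -1.2 kcal/mol: this step lies inside that span. What to allow for on a next step of this class computed alike: 0.8 kcal/mol around the barrier at B3LYP-D3(BJ)/def2-SVP with the class's median added, as in eight of ten or more of these steps. On this step itself 35.9 kcal/mol with the median added gives 34.3 kcal/mol, 0.2 kcal/mol from the 34.5 kcal/mol at B3LYP-D3(BJ)/def2-TZVP: within that allowance. On the same geometries the more reliable ωB97M-V/def2-TZVP gives this step a barrier of 41.6 kcal/mol.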